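`N#CC[N:6]=[N+:3]=[N-:5].C[C:2](C1CC1)=[CH2:8]`

Which bonds have to be made and which given up, among N6, N3 and N5 of the azide and C2 and C8 of the alkene, in this reaction: `N#CC[N:6]=[N+:3]=[N-:5].C[C:2](C1CC1)=[CH2:8]>>C[C@:2]1(C2CC2)[N:6](CC#N)[N:3]=[N:5][CH2:8]1`?

As drawn, from left to right, this step is a 1,3-dipolar cycloaddition of an azide to an alkene.

Let us take it slowly, beginning with the bonds. N6-C2 forms and N5-C8 forms: these two new bonds join the two molecules. As drawn, no bond breaks outright. N6-N3 drops to a single bond, and C2-C8 drops to a single bond. N3-N5 is drawn as a double bond on both sides of the arrow.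

Now look at what carries those atoms. The azide `N#CC[N:6]=[N+:3]=[N-:5]` is a chain of three nitrogens. N6 is the end that bears the substituent, a cyanomethyl group: a methylene with the cyano group on it. N3 is the middle nitrogen, with a formal positive charge, and N5 is the bare end, with a formal negative charge.

The alkene `[CH2:8]=[C:2](C)C1CC1` has its double bond between C2 and C8. C8 is a terminal methylene with two hydrogens. C2 has no hydrogen: it bears a methyl group and a cyclopropyl group. The three-membered ring of that group and the cyano group stand unchanged on both sides of the arrow.

The product `C[C@@:2]1(C2CC2)[CH2:8][N:5]=[N:3][N:6]1CC#N` has a new five-membered ring built from N6, N3, N5, C8 and C2, and the formal charges are gone. N6 keeps its cyanomethyl group as a ring nitrogen, and C2 is now a stereocentre bearing the methyl and cyclopropyl groups.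

The geometries come from B3LYP-D3(BJ)/def2-SVP; the barriers, electronic energies in the gas phase, count from the separated molecules. From B3LYP/def2-SVP to B3LYP-D3(BJ)/def2-SVP this step's barrier goes from 19.0 kcal/mol to 10.2 kcal/mol: by -8.8 kcal/mol. The class's own record, 443 steps computed alike: a median move of -7.8 kcal/mol, eight of ten from -9.4 kcal/mol to -6.3 kcal/mol: this step lies inside that span. In eight of ten or more of these steps the class's median, added to the barrier at B3LYP/def2-SVP, gave the barrier at B3LYP-D3(BJ)/def2-SVP to within 1.6 kcal/mol: on a next step of the class computed alike allow for that much. Tried on this step: 11.2 kcal/mol expected, 10.2 kcal/mol found at B3LYP-D3(BJ)/def2-SVP: off by 1.0 kcal/mol, inside the allowance.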